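Start with the groups on and next to the reacting atoms in `COC[c:1]1[n:8][s:5][c:7](=O)[o:9]1>>COC[C:1]#[N+:8][S-:5].O=[C:7]=[O:9]`. C1 bears the one side chain of the starting ring, a methoxymethyl group, joined to C1 through its methylene carbon. The ether oxygen of that chain stands one carbon away from C1, and a methyl group closes the chain beyond that oxygen. N8 bears no substituent, and S5 bears none either: each of these two atoms has its two ring neighbours and nothing else. C7 bears a carbonyl oxygen outside the ring, and its ring neighbours are S5 and O9.

The step drawn here, read from left to right, is a loss of carbon dioxide from a 1,3,4-oxathiazol-2-one to a nitrile sulfide.

The reactant, `COC[c:1]1[n:8][s:5][c:7](=O)[o:9]1`, is a five-membered ring made of two carbons, one nitrogen, one sulfur and one oxygen. Walking round it, C1 is joined to N8, N8 to S5, S5 to C7, C7 to O9, and O9 back to C1. Two bonds break in this step, C1-O9 and S5-C7, and the drawing shows no new link between atoms that were apart. Those two cuts open the ring and split it into two molecules.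

One piece holds C7, O9 and the carbonyl oxygen, and that piece is `O=[C:7]=[O:9]`. C7-O9 gains double-bond character, and C7 ends up with a double bond to each of its two oxygens. The other piece is `COC[C:1]#[N+:8][S-:5]`, an open chain in which the methoxymethyl group still sits on C1, N8 stands in the middle and S5 is the end atom. C1-N8 is drawn there as a triple bond. N8 carries a formal positive charge and S5 a formal negative charge, and the two cancel. S5 now has one neighbour, N8, and O9 has one neighbour, C7. The side chain is the same on both sides of the arrow.

The path from this ring to the two products passes over one saddle point. How high is it, and how far have C1-O9 and S5-C7 come when the path gets there?

At B3LYP-D3(BJ)/def2-SVP in the gas phase: electronic energies, counted from the minimum at the reactant end of the path; a bond's progress is the share made of its change in Wiberg bond order between the path's two ends. The step has a barrier of 34.5 kcal/mol and a reaction energy of +10.2 kcal/mol. The saddle point has C1-O9 at 2.01 Å (bond order 0.28) and S5-C7 at 2.26 Å (bond order 0.48). On the mean the two breaking bonds have come 63% of their way at the saddle point; the 44 steps of its class computed alike show a median of 62%, eight of ten between 61% and 63%: this step lies at the upper edge of that span, within a point of its end. Of these steps the half with a reaction energy of +8.6 kcal/mol or under has its saddle points at a median of 62%, the other half at 62%: within a point of each other: in this class the two halves do not part; this step is of the more uphill half. Its class beside two others computed alike, in the order of their median reaction energies; each gives that median and the median of how far the bonds have come at the saddle points: an addition of a singlet carbene to an alkyne (a cyclopropene forms), 45 steps: -66.8 kcal/mol, 26%; a propargyl Claisen-type [3,3]-sigmatropic rearrangement to an allene, 120 steps: -24.9 kcal/mol, 38%; this step's class, 44 steps: +8.6 kcal/mol, 62%. Over the steps of this step's class the bond in C1-O9's place is the further along at the saddle point in 100 of every 100, the one in S5-C7's place in 0; in 0 the two are level or no call can be made; in this step C1-O9 is the further along. On a next step of this step's class allow for one point to either side of the class's median: eight of ten or more of its steps lie within that. For steps of this kind the more reliable ωB97M-V/def2-TZVP puts the barrier about 8 kcal/mol higher than B3LYP-D3(BJ)/def2-SVP does, which would make it about 42 kcal/mol for this step. For steps of this kind ωB97M-V/def2-TZVP puts the reaction energy about 9 kcal/mol higher than B3LYP-D3(BJ)/def2-SVP does, which would make it about +19 kcal/mol for this step, though ωB97M-V may overshoot there. At ωB97M-V/def2-TZVP the median reaction energy for this step's class would be about +18 kcal/mol in place of +8.6 kcal/mol.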